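Which groups sit at the reacting atoms? The labelled reaction is `N#Cc1ccc[c:7]([N+:4]#[C-:9])c1>>N#Cc1ccc[c:7]([C:9]#[N:4])c1`.

The step drawn here, read from left to right, is a rearrangement of an isocyanide to a nitrile.

What does the reactant hold? It is a benzene ring with two substituents. The ring has six carbon atoms: two bear the substituents and four bear hydrogen. One substituent is a cyano group, and none of its atoms carries a label. The other is the isocyano group, and all the labelled atoms belong to it or to the ring carbon that holds it.

How is that group tied to the ring? Ring carbon C7 is bonded to N4, and a triple bond joins N4 to C9. As drawn, N4 carries a positive formal charge and C9 a negative one. C9 is the terminal atom of the group and is bonded to N4 alone.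

What stands next to C7? Its two ring neighbours are both carbons bearing hydrogen, so neither carries a substituent. One of these neighbours lies between C7 and the carbon that holds the cyano group, which places the two substituents meta to each other.

Which bonds change? Two bonds change in the step as drawn: C7-C9 forms and C7-N4 breaks. The ring bonds at C7 appear on both sides of the arrow, and N4 and C9 are joined by a triple bond on both sides as well.

What is new in the product? The new bond is C7-C9, so C7 now bears C9, and N4 is the terminal atom, bonded to C9 alone. In the product, N4 and C9 are drawn with no formal charge. The ring now bears two cyano groups, meta to each other.

Counted from the reactant at its lowest located minimum; in this class one molecule passes through the saddle point; all at B3LYP-D3(BJ)/def2-SVP, geometries and harmonic frequencies too, as an ideal gas at 298.15 K and 1 atm. Added here are the changes in zero-point energy and thermal enthalpy and the entropy term, which is minus the temperature times the change in entropy. 42.4 kcal/mol in electronic energy, 41.0 kcal/mol in free energy: a correction of -1.4 kcal/mol. Over 192 counted reactions of the class: a median of -1.5 kcal/mol, -1.9 kcal/mol to -1.3 kcal/mol for four in five; here it lies inside that range. What to try on a further reaction of the class: take off 1.5 kcal/mol, allow a margin of 0.4 kcal/mol; at least four cases in five stayed inside that. Here: 40.9 kcal/mol with the median correction, 41.0 kcal/mol by the calculation: 0.1 kcal/mol apart, inside the margin.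

How often such an estimate holds was counted on some computed cases of the class; for further cases it may hold less often.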